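Can you walk me through how these two molecules join up?

Gladly. We begin with the drawing, and the reaction as drawn is `O=C1CC[N+:7](=[CH2:4])[N-:2]1.C[C:1]#[C:5]c1ccc(Br)cc1>>C[C:1]1=[C:5](c2ccc(Br)cc2)[N:2]2C(=O)CC[N:7]2[CH2:4]1`.

Take the left-hand molecule, `O=C1CC[N+:7](=[CH2:4])[N-:2]1`. Its ring has five atoms and carries a carbonyl group. N2 stands in that ring with a formal negative charge, right next to the carbonyl carbon, and it is bonded to N7. N7 has the formal positive charge and carries the methylene carbon C4 through a double bond outside the ring. Two further methylene groups link N7 to the carbonyl carbon.

The other molecule, `C[C:1]#[C:5]c1ccc(Br)cc1`, has a triple bond between C1 and C5. C1 carries a methyl group and C5 carries the bromophenyl group.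

Now compare the right-hand side, `C[C:1]1=[C:5](c2ccc(Br)cc2)[N:2]2C(=O)CC[N:7]2[CH2:4]1`. C4 is bonded to C1 and N2 is bonded to C5, so a new ring closes through N7. Two bonds form, C4-C1 and N2-C5. C4-N7 drops to a single bond, and C1-C5, a triple bond on the left, stands as a double bond on the right. The methyl group stays on C1, the bromophenyl group stays on C5, and the carbonyl group stays next to N2.

The step drawn here, read from left to right, is a 1,3-dipolar cycloaddition of an azomethine imine to an alkyne.

The drawing leaves two things open: where the transition state lies, and whether the two new bonds change together. For those we turn to the calculation. What follows is electronic energy at B3LYP-D3(BJ)/def2-SVP in the gas phase, with each barrier counted from the complex of the two partners, wherever nothing else is named. The bond orders are of Wiberg's kind, in the IAO basis and the charges are IAO charges.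

Keep your eye on C4 and C1, and on N2 and C5, the atoms of the two new bonds. The point at 2% of the stretch of the path in which the bonds change has an electronic energy at B3LYP-D3(BJ)/def2-SVP in the gas phase of 10.3 kcal/mol above the complex of the two partners, with 2.61 Å for C4-C1 (bond order 0.07), 2.71 Å for N2-C5 (0.05).

Where does the transition state lie? The transition state comes at 30% of the stretch of the path in which the bonds change. The climb to it comes out as a 16.3 kcal/mol barrier above the complex of the two partners, in electronic energy at B3LYP-D3(BJ)/def2-SVP in the gas phase. Beside that stands a 20.0 kcal/mol barrier above the complex of the two partners, in electronic energy at ωB97M-V/def2-TZVP//B3LYP-D3(BJ)/def2-SVP in the gas phase.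

How far have the two forming bonds come there? Early or late is judged here by the bond orders: on average the two forming bonds have come 27% of their way at the transition state (early under 40%, late over 60%), which makes it early; the place on the way, in per cent of the stretch, is a second measure. The path runs in one stage.

Do C4-C1 and N2-C5 change together, or one after the other? Along the path N2-C5 lags behind C4-C1. In numbers, C4-C1 has made half of its change by 36% of the stretch of the path in which the bonds change, and N2-C5 has made half of its change by 66% of that stretch.

Now back to the atoms C4, C1, N2 and C5 once more. The point at 50% of the stretch of the path in which the bonds change has an electronic energy at B3LYP-D3(BJ)/def2-SVP in the gas phase of 7.7 kcal/mol above the complex of the two partners, with 1.71 Å for C4-C1 (bond order 0.79), 2.33 Å for N2-C5 (0.36). At 50% of that stretch the path is not yet at its end: the energy there lies 54.4 kcal/mol above the minimum at the product end of the path. The calculation gives a reaction energy of -46.7 kcal/mol between the minima at the two ends of the path, in electronic energy at B3LYP-D3(BJ)/def2-SVP in the gas phase.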